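Start with what sits on the reacting atoms, before you think about any energy. Here is the ring: `CC[C:3]1=[CH:1][CH:2]=[CH:4]C1`. The ethyl group stands on C3, one end of the diene, and C4, the other end, carries a hydrogen. Both of these carbons are joined to the ring's methylene carbon, and the five-membered ring closes through it. Now the partner: `FC[CH:6]=[O:7]`. Its C6 carries a hydrogen and the fluoromethyl group, and it is double-bonded to O7.

What can these two molecules do with each other? The two ends of the diene can take the two ends of the carbonyl, and there are two ways to pair them. Here is the meta way: `CC[C:3]1=[CH:1][CH:2]=[CH:4]C1.FC[CH:6]=[O:7]>>CC[C@@:3]12C[C@@H:4]([CH:2]=[CH:1]1)[C@H:6](CF)[O:7]2`. C4-C6 forms and C3-O7 forms. Here is the ortho way: `CC[C:3]1=[CH:1][CH:2]=[CH:4]C1.FC[CH:6]=[O:7]>>CC[C@@:3]12C[C@@H:4]([CH:2]=[CH:1]1)[O:7][C@@H:6]2CF`. C3-C6 forms and C4-O7 forms. In each case the reacting atoms form a ring of six atoms at the transition state. In each case C1-C2 rises to a double bond, C1-C3 and C2-C4 drop to single bonds, and C6-O7 drops to a single bond. Each way then comes in an exo and an endo form, with the same bonds and a different name. You have four paths: exo meta, exo ortho, endo meta and endo ortho.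

What would you expect from the structures alone? The forecaster reasoned that the ethyl group would be a weak donor on C3. It reasoned that this donor would enlarge the frontier coefficient at C4. To the forecaster, C6 would be the accepting end of the carbonyl and O7 the negatively polarized end. The forecaster expected that C4 would pair with C6 and C3 with O7; it argued that both ortho paths would be mismatched and should lie above both meta paths. The forecaster reasoned that the fluoromethyl group would have no pi system to gain from an endo placement. It expected that endo placement would mostly bring repulsion. The forecaster expected that exo would lie below endo in each pair. The forecaster expected that the barriers would rise from exo meta through endo meta and exo ortho to endo ortho.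

For the energies, unless something else is named, an energy here is an electronic energy at ωB97M-V/def2-TZVP on geometries from B3LYP-D3(BJ)/def2-SVP in the gas phase and a barrier is counted from the separated molecules. The blind forecast that the barriers would rise in the order the exo meta path, the endo meta path, the exo ortho path and the endo ortho path does not hold: in rising order of the barrier in electronic energy above the separated molecules at ωB97M-V/def2-TZVP//B3LYP-D3(BJ)/def2-SVP in the gas phase: the endo meta path, 13.4 kcal/mol; the exo meta path, 15.0 kcal/mol; the endo ortho path, 16.6 kcal/mol; the exo ortho path, 19.6 kcal/mol.

Now go to the saddle points. The bond orders are of Wiberg's kind, in the IAO basis and the charges are IAO charges, at B3LYP-D3(BJ)/def2-SVP. On the exo side the calculation has C4-C6 at 1.94 Å and C3-O7 at 2.16 Å at the transition state of the exo meta path, beside C3-C6 at 2.02 Å and C4-O7 at 2.04 Å at the transition state of the exo ortho path. The endo side comes to C4-C6 at 1.95 Å and C3-O7 at 2.14 Å at the transition state of the endo meta path, beside C3-C6 at 1.99 Å and C4-O7 at 2.05 Å at the transition state of the endo ortho path. How far have these bonds come? The transition state is central in all four paths. Within the meta pair, at the transition state of the exo meta path, C4-C6 is further along than C3-O7, and at the transition state of the endo meta path, C3-O7 is less advanced than C4-C6.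

Back to the energies and the two meta paths. The endo meta path is favoured over the exo meta path, of the paths computed. In the calculation, the barrier in electronic energy above the separated molecules at ωB97M-V/def2-TZVP//B3LYP-D3(BJ)/def2-SVP in the gas phase of the endo meta path lies 1.6 kcal/mol below that of the exo meta path. Beside the endo ortho path, the barrier in electronic energy above the separated molecules at ωB97M-V/def2-TZVP//B3LYP-D3(BJ)/def2-SVP in the gas phase of the endo meta path lies 3.2 kcal/mol below that of the endo ortho path. The four paths show a range of 6.2 kcal/mol between the lowest and the highest value of the barrier in electronic energy above the separated molecules at ωB97M-V/def2-TZVP//B3LYP-D3(BJ)/def2-SVP in the gas phase in the series.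

What differs at the saddle points? Look at the two ends of the diene. The exo meta path shows a charge of -0.14 e on C4 at the transition state of the exo meta path and a charge of 0.16 e on C3. The exo ortho path shows a charge of 0.01 e on C3 at the transition state of the exo ortho path and a charge of 0.01 e on C4. Then look at the oxygen. In rising order of the charge on O7 at the transition state: the exo meta path, -0.51 e, and the endo meta path, -0.50 e, about the same; the endo ortho path, -0.47 e, and the exo ortho path, -0.47 e, about the same. Does the charge on O7 go along with the barrier? Among the four paths, in every pair that differs in both, the lower barrier in electronic energy above the separated molecules at ωB97M-V/def2-TZVP//B3LYP-D3(BJ)/def2-SVP in the gas phase goes with the more negative charge on O7 at the transition state; in two further pairs the barrier differs though that charge does not.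

Now the reaction energies. In rising order of the reaction energy in electronic energy between the separate, relaxed molecules of the two sides at ωB97M-V/def2-TZVP//B3LYP-D3(BJ)/def2-SVP in the gas phase: the endo meta path, -17.1 kcal/mol, and the exo meta path, -17.0 kcal/mol, about the same; the endo ortho path, -14.7 kcal/mol, and the exo ortho path, -14.3 kcal/mol, about the same. Does the reaction energy go along with the barrier here? Among the four paths, in every pair that differs in both, the lower barrier in electronic energy above the separated molecules at ωB97M-V/def2-TZVP//B3LYP-D3(BJ)/def2-SVP in the gas phase goes with the lower reaction energy between the separate, relaxed molecules of the two sides; in two further pairs the barrier differs though the reaction energy does not.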